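Let us put the step on the board and read what sits on each reacting atom: `CC[C:2]#[N+:3][CH2-:5].C[C:4]#[C:6]C1CCC1>>CC[C:2]1=[N:3][CH2:5][C:4](C)=[C:6]1C1CCC1`. In the left partner, C2 carries an ethyl group and shares a triple bond with N3. N3 holds the formal plus charge and is joined to C5, a methylene end that holds the formal minus charge. So we have a chain of three atoms, C2, N3 and C5, with a carbon at each end. In the right partner, C4 carries a methyl group, C6 carries a cyclobutyl group, and C4 and C6 share a triple bond.

As drawn, from left to right, this step is a 1,3-dipolar cycloaddition of a nitrile ylide to an alkyne.

Now the right-hand side. C2-C6 is a new bond, and C5-C4 is a new bond, so each end of the chain finds one carbon of the alkyne. C6-C4 is drawn triple on the left and double on the right. C2 keeps its ethyl group and is drawn with a double bond to N3. C4 keeps its methyl group, C6 keeps its cyclobutyl group, and C5 stands as a methylene between N3 and C4. The drawn product has a five-membered ring with one nitrogen in it, and it bears no formal charges.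

The drawing stops there, and the path along the way is for the calculation to tell. We fix our terms now: energies are given in electronic energy at B3LYP-D3(BJ)/def2-SVP in the gas phase and a barrier is counted from the complex of the two partners, unless something else is named. The charges are IAO charges and the bond orders are of Wiberg's kind, in the IAO basis.

We keep our eyes on two pairs of atoms, C2 with C6 and C5 with C4. In the calculation, the point at 3% of the stretch of the path in which the bonds change has an electronic energy at B3LYP-D3(BJ)/def2-SVP in the gas phase of 9.3 kcal/mol above the complex of the two partners, with 2.66 Å for C2-C6 (bond order 0.07), 2.86 Å for C5-C4 (0.06).

Where does the transition state lie? The transition state is reached at 28% of the stretch of the path in which the bonds change.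

How high is the barrier? The calculation gives a barrier of 12.7 kcal/mol at B3LYP-D3(BJ)/def2-SVP in the gas phase, in electronic energy, above the complex of the two partners, next to a barrier of 14.0 kcal/mol at ωB97M-V/def2-TZVP//B3LYP-D3(BJ)/def2-SVP in the gas phase, in electronic energy, above the complex of the two partners.

Is this transition state early or late? Early or late is judged here by the bond orders: on average the two forming bonds have come 19% of their way at the transition state (early under 40%, late over 60%), which makes it early; the place on the way, in per cent of the stretch, is a second measure. The path has a single stage.

Now we return to the atom pairs C2 with C6 and C5 with C4, at our next stop on the path. Here the point at 51% of the stretch of the path in which the bonds change has an electronic energy at B3LYP-D3(BJ)/def2-SVP in the gas phase of 3.4 kcal/mol above the complex of the two partners, with 2.21 Å for C2-C6 (bond order 0.49), 2.15 Å for C5-C4 (0.54).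

The path goes on beyond the point at 51% of that stretch: the energy there is still 87.3 kcal/mol above the minimum at the product end of the path. The step as computed has a -83.9 kcal/mol reaction energy at B3LYP-D3(BJ)/def2-SVP in the gas phase, in electronic energy, between the minima at the two ends of the path.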